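A: In `C[N+:4]([B-:1](F)(F)[CH2:2][C:8](c1ccc(Cl)cc1)=[CH2:9])=[CH2:7]>>C[N:4]([B:1](F)F)[CH2:7][CH2:9][C:8](c1ccc(Cl)cc1)=[CH2:2]` the bond C9-C7 forms and C2-B1 breaks.

B: What else does the drawing ask for?

A: C8-C2 rises to a double bond. C9-C8 drops to a single bond, and so does N4-C7. In the reactant, C2 links boron to the allyl unit, C8 carries the chlorophenyl group, and C9 is the terminal methylene. C7 is the methylene end of the imine, and N4 carries a methyl group. B1 has two fluorines and stays on N4. The formal charges on B1 and N4 in the reactant are gone in the product. The step drawn here, read from left to right, is a transfer of the allyl group from boron to the imine carbon within the adduct of an allylborane with an imine, over a ring of six, giving an aminoborane.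

B: And the saddle point between the two ends?

A: At the saddle point the reacting atoms B1, C2, C8, C9, C7 and N4 form a ring of six, in a boat. That saddle point and the minima on both sides were optimised at B3LYP-D3(BJ)/def2-SVP, and every other level here is a single point on those geometries.

B: Then two things are open. How high is the barrier at that level, and how far does the number differ at the others?

A: Here the level is B3LYP-D3(BJ)/def2-SVP in the gas phase, energies are told in electronic energy and a barrier is measured from the reactant at its lowest located minimum, save where something else is named. From the reactant the step needs an 11.6 kcal/mol barrier in electronic energy above the reactant at its lowest located minimum at B3LYP-D3(BJ)/def2-SVP in the gas phase. Over the whole step the calculation has a -24.7 kcal/mol reaction energy in electronic energy between the reactant and the product, each at its lowest located minimum at B3LYP-D3(BJ)/def2-SVP in the gas phase.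

B: And the same atoms with the dispersion term taken away?

A: That calculation gives a 12.5 kcal/mol barrier in electronic energy above the reactant at its lowest located minimum at B3LYP/def2-SVP//B3LYP-D3(BJ)/def2-SVP in the gas phase. For the whole step it shows a -24.1 kcal/mol reaction energy in electronic energy between the reactant and the product, each at its lowest located minimum at B3LYP/def2-SVP//B3LYP-D3(BJ)/def2-SVP in the gas phase. At B3LYP-D3(BJ)/def2-SVP, in electronic energy, the D3(BJ) dispersion term moves the barrier, counted from the reactant at its lowest located minimum, by 0.9 kcal/mol: the two values count as about the same.

B: Now another basis set, with the dispersion term still away.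

A: The step then stands at an 11.8 kcal/mol barrier in electronic energy above the reactant at its lowest located minimum at B3LYP/6-31G(d)//B3LYP-D3(BJ)/def2-SVP in the gas phase. From reactant to product comes a -24.4 kcal/mol reaction energy in electronic energy between the reactant and the product, each at its lowest located minimum at B3LYP/6-31G(d)//B3LYP-D3(BJ)/def2-SVP in the gas phase. With B3LYP-D3(BJ)/def2-SVP as the reference, B3LYP/6-31G(d)//B3LYP-D3(BJ)/def2-SVP moves the barrier, counted from the reactant at its lowest located minimum, by no more than 0.2 kcal/mol, in electronic energy in the gas phase: the two values count as about the same.

B: Another functional next, with the dispersion term back and the basis set of the geometry's own level?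

A: This single point carries a 10.2 kcal/mol barrier in electronic energy above the reactant at its lowest located minimum at PBE0-D3(BJ)/def2-SVP//B3LYP-D3(BJ)/def2-SVP in the gas phase. Across the step it has a -25.8 kcal/mol reaction energy in electronic energy between the reactant and the product, each at its lowest located minimum at PBE0-D3(BJ)/def2-SVP//B3LYP-D3(BJ)/def2-SVP in the gas phase. With B3LYP-D3(BJ)/def2-SVP as the reference, PBE0-D3(BJ)/def2-SVP//B3LYP-D3(BJ)/def2-SVP gives a barrier, counted from the reactant at its lowest located minimum, that is 1.4 kcal/mol lower, in electronic energy in the gas phase.

B: And the remaining level, which differs in both functional and basis set?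

A: That single point puts the step at a 15.7 kcal/mol barrier in electronic energy above the reactant at its lowest located minimum at ωB97X-D/def2-TZVP//B3LYP-D3(BJ)/def2-SVP in the gas phase. Between the two ends it finds a -25.8 kcal/mol reaction energy in electronic energy between the reactant and the product, each at its lowest located minimum at ωB97X-D/def2-TZVP//B3LYP-D3(BJ)/def2-SVP in the gas phase. With B3LYP-D3(BJ)/def2-SVP as the reference, ωB97X-D/def2-TZVP//B3LYP-D3(BJ)/def2-SVP gives a barrier, counted from the reactant at its lowest located minimum, that is 4.1 kcal/mol higher, in electronic energy in the gas phase.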